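What has to happen, bond by bond, in `O=C(C(F)(F)F)[C:8]#[N+:4][S-:6].CO[C@H](C)[CH:3]=[O:7]>>CO[C@H](C)[C@@H:3]1[S:6][N:4]=[C:8](C(=O)C(F)(F)F)[O:7]1`?

Two bonds have to be made: C8-O7 and S6-C3. None has to break outright, yet two others change as drawn. O7-C3 drops to a single bond, and C8-N4, drawn triple on the left, is drawn double on the right. The product holds a five-membered ring.

The step drawn here, read from left to right, is a 1,3-dipolar cycloaddition of a nitrile sulfide to a carbonyl group.

Partner A is `O=C([C:8]#[N+:4][S-:6])C(F)(F)F`, which bears N4, S6 and C8, and partner B is `CO[C@H](C)[CH:3]=[O:7]`, which bears C3 and O7. In partner A, C8 carries a carbonyl group with a trifluoromethyl group on it, and S6 is bonded to N4. In partner B, C3 is the carbonyl carbon, and next to it stands a carbon bearing a methoxy group and a methyl group.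

That leaves several open questions. How far has each new bond come at the saddle point, and does one of them stand further along? What does it cost to bend each partner into shape? How high is the barrier, and where does the step end?

Start with the shape of the path: the path runs in one stage. The optimised saddle structure has lengths of 1.97 Å for C8-O7 and 2.59 Å for S6-C3 at the transition state. The closed ring has C8-O7 measuring 1.36 Å at the product end of the path and S6-C3 measuring 1.87 Å.

To judge progress, we need a scale, and here bond orders are Wiberg bond orders in the IAO basis and charges are IAO charges, at B3LYP-D3(BJ)/def2-SVP. On that scale, C8-O7 stands at 29% of its change in bond order at the transition state, and S6-C3 stands at 33% of its change in bond order. At the transition state, S6-C3 and C8-O7 are about equally far along. The two old multiple bonds show a bond order of 2.12 for C8-N4 at the transition state and a bond order of 1.58 for O7-C3. Placing this point on the path as a whole, the saddle point is early.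

Now we can turn to the energies. Unless something else is named, an energy here is a free energy (low modes after Grimme, 1 M) at ωB97M-V/def2-TZVP on geometries from B3LYP-D3(BJ)/def2-SVP in the gas phase, and a barrier is counted from the complex of the two partners.

What about the cost of bending? The electronic distortion energy of partner B at B3LYP-D3(BJ)/def2-SVP in the gas phase, 4.8 kcal/mol, is smaller than that of partner A, 17.8 kcal/mol. Against that cost stands an electronic interaction energy of -21.6 kcal/mol between the two distorted partners at the transition state at B3LYP-D3(BJ)/def2-SVP in the gas phase.

For the step itself, the calculation gives a barrier in free energy (low modes after Grimme, 1 M) above the complex of the two partners at ωB97M-V/def2-TZVP//B3LYP-D3(BJ)/def2-SVP in the gas phase that comes to 13.2 kcal/mol. The step closes with a -32.9 kcal/mol reaction energy in free energy (low modes after Grimme, 1 M) between the minima at the two ends of the path at ωB97M-V/def2-TZVP//B3LYP-D3(BJ)/def2-SVP in the gas phase.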